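`c1ccc([CH:2]=[N+:7]=[N-:4])cc1.CN(C)[C:6]#[N:8]`

A phenyl ring and one hydrogen sit on C2, the carbon end of the diazo compound `c1ccc([CH:2]=[N+:7]=[N-:4])cc1`; C2 is double-bonded to the central nitrogen N7, and N7 is double-bonded to the terminal nitrogen N4. N7 carries a formal positive charge and N4 a formal negative one. A dimethylamino group sits on C6 of the nitrile `CN(C)[C:6]#[N:8]`, whose triple bond joins C6 to the terminal nitrogen N8, an atom with no substituent. The product side is the one neutral molecule `CN(C)[C:6]1=[N:8][N:4]=[N:7][C@H:2]1c1ccccc1`. The step drawn here, read from left to right, is a 1,3-dipolar cycloaddition of a diazo compound to a nitrile. Two bonds form: C2-C6 joins the two carbons, and N4-N8 joins the two terminal nitrogens. These new bonds close a ring of five atoms, made up of C2, C6, N8, N4 and N7. No pair of bonded atoms comes apart. C2-N7 drops to a single bond, and C6-N8, a triple bond in the nitrile, is drawn as a double bond in the ring. The formal charges on N7 and N4 are absent from the product. C2 carries four different groups in the product, namely the phenyl ring, its hydrogen, N7 and C6, and the drawing gives this stereocentre one configuration. Electronic energies in the gas phase are used throughout; one set of geometries, optimised at B3LYP-D3(BJ)/def2-SVP, serves both levels; each reaction energy is taken between the separate, relaxed molecules of the two sides. For this step the calculation gives a reaction energy of -20.3 kcal/mol at B3LYP-D3(BJ)/def2-SVP and of -15.7 kcal/mol at B3LYP-D3(BJ)/def2-TZVP: the reaction energy shifts by +4.6 kcal/mol. Over 63 counted steps of this class, the shift has its median at +4.6 kcal/mol; +3.6 kcal/mol to +6.5 kcal/mol holds eight of ten; among those counted, this step lies inside that span. For a further step of this class, its reaction energy at B3LYP-D3(BJ)/def2-SVP plus 4.6 kcal/mol stands for the one at B3LYP-D3(BJ)/def2-TZVP, usually to within 1.9 kcal/mol, as far as that span reaches from the median; that margin is on the change of level alone. Worked on this step, -20.3 kcal/mol plus 4.6 kcal/mol makes -15.7 kcal/mol: the value at B3LYP-D3(BJ)/def2-TZVP, to the tenth.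

How often such an estimate holds was counted on some computed cases of the class; for further cases it may hold less often.

B3LYP-D3(BJ)/def2-TZVP puts this step's reaction energy too high: on the same geometries ωB97M-V/def2-TZVP gives -24.1 kcal/mol.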